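`O=[N+]([O-])c1ccc([C:7]#[N+:9][CH2-:1])cc1.FC(F)(F)[C:8]#[CH:6]`

Two bonds have to be made here. C7-C6 forms and C1-C8 forms. I start with that and look at who brings what.

One molecule is `O=[N+]([O-])c1ccc([C:7]#[N+:9][CH2-:1])cc1`. It holds the chain C1, N9, C7. C1 is a methylene end with a formal negative charge, N9 carries the formal positive charge, and C7 bears the nitrophenyl ring. The other molecule is `FC(F)(F)[C:8]#[CH:6]`. C8 bears the trifluoromethyl group and C6 bears a hydrogen. So the substituted alkyne carbon meets the methylene end, and the unsubstituted one meets the aryl-bearing carbon.

What else must give? C7-N9 drops to a double bond. C6-C8 drops to a double bond as well. That leaves `O=[N+]([O-])c1ccc([C:7]2=[N:9][CH2:1][C:8](C(F)(F)F)=[CH:6]2)cc1`, and the new ring in it counts five atoms as drawn.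

At the saddle point the reacting atoms C1, N9, C7, C6 and C8 form a ring of five atoms.

Now I need energies, and I fix the convention once: the level is B3LYP-D3(BJ)/def2-SVP in the gas phase and the energies are given in electronic energy, unless something else is named; a barrier is counted from the complex of the two partners.

How high is the climb at the geometry's own level? The optimised structures yield a 4.7 kcal/mol barrier in electronic energy above the complex of the two partners at B3LYP-D3(BJ)/def2-SVP in the gas phase. What lies at the other end of the path? I find a -95.6 kcal/mol reaction energy in electronic energy between the minima at the two ends of the path at B3LYP-D3(BJ)/def2-SVP in the gas phase.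

Next question: what does the dispersion term contribute to this number? With the term left out, the single points give a 6.7 kcal/mol barrier in electronic energy above the complex of the two partners at B3LYP/def2-SVP//B3LYP-D3(BJ)/def2-SVP in the gas phase. Said directly, at B3LYP-D3(BJ)/def2-SVP, in electronic energy, the D3(BJ) dispersion term lowers the barrier, counted from the complex of the two partners, by 2.0 kcal/mol.

I move on by name. What does the next level say, with the small basis set? It returns a 3.7 kcal/mol barrier in electronic energy above the complex of the two partners at PBE0-D3(BJ)/def2-SVP//B3LYP-D3(BJ)/def2-SVP in the gas phase. With the triple-zeta basis set I read a 3.9 kcal/mol barrier in electronic energy above the complex of the two partners at PBE0-D3(BJ)/def2-TZVP//B3LYP-D3(BJ)/def2-SVP in the gas phase. Against my starting level, in electronic energy in the gas phase, the change from B3LYP-D3(BJ)/def2-SVP to PBE0-D3(BJ)/def2-TZVP//B3LYP-D3(BJ)/def2-SVP moves the barrier, counted from the complex of the two partners, by 0.8 kcal/mol, which counts as about the same.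

Then the range-separated one. Here, in electronic energy in the gas phase, the change from B3LYP-D3(BJ)/def2-SVP to ωB97X-D/def2-SVP//B3LYP-D3(BJ)/def2-SVP raises the barrier, counted from the complex of the two partners, by 1.7 kcal/mol.

One level remains. How high is the barrier there? The single points come out with a 6.4 kcal/mol barrier in electronic energy above the complex of the two partners at M06-2X/def2-TZVP//B3LYP-D3(BJ)/def2-SVP in the gas phase.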